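On the board we have two molecules: `CS[c:9]1o[cH:1][cH:3][cH:8]1`, a five-membered furan ring that carries a methylthio group beside the ring oxygen, and `C1CC1[CH:6]=[O:5]`, an aldehyde whose carbonyl carbon hangs on a cyclopropyl ring. In the product `CS[C@:9]12O[C@H:1]([CH:3]=[CH:8]1)[C@H:6](C1CC1)[O:5]2` two new bonds tie them into a bicycle: C1-C6 forms and C9-O5 forms. In the calculation the reactant end of the path is one complex in which the two partners lie side by side.

Reactant end of the path, transition state, product end: in that order, the labelled atoms' IAO charges, at B3LYP-D3(BJ)/def2-SVP, in e: C1 0.00, 0.04, 0.07; C3 -0.21, -0.13, -0.16; C8 -0.22, -0.17, -0.16; C9 0.03, 0.18, 0.28; C6 0.27, 0.14, 0.09; O5 -0.40, -0.53, -0.42.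

O5 is the carbonyl oxygen of the aldehyde, and in the product it is a ring oxygen bonded to C6 and C9. The computed charges show that O5 is more negative at the transition state than at either end of the path: by 0.13 e than at the reactant end, by 0.11 e than at the product end. C6 is the carbonyl carbon next to it, the one that bears the cyclopropyl group, and among the labelled atoms O5 and C6 have become more negative on the way to the transition state, by 0.13 e and 0.13 e, more than any other. C9 is the furan carbon that holds the methylthio group, with the ring oxygen on one side and C8 on the other; the largest shift toward positive charge among the labelled atoms on the way to the transition state is C9's: 0.15 e.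

The Wiberg bond orders (IAO basis, at B3LYP-D3(BJ)/def2-SVP) of the bonds that change, again at the reactant end of the path, the transition state and the product end: C1-C6 0.00, 0.66, 0.93; C9-O5 0.00, 0.32, 0.89; C3-C8 1.25, 1.66, 1.90; C1-C3 1.64, 1.15, 1.00; C8-C9 1.58, 1.19, 0.97; C6-O5 1.87, 1.29, 0.94.

C1 is the unsubstituted furan carbon beside the ring oxygen, and its partner is the aldehyde carbon C6. The reacting atoms form a ring of six at the endo transition state, and among the bonds that form or break the one furthest along at the transition state is C1-C6, which forms, at 71% of its change in bond order; the one least far along is C9-O5, which forms, at 36%.

The Wiberg orders of an atom's own changing bonds, summed at the reactant end of the path, then at the transition state, then at the product end: O5 (C9-O5 and C6-O5): 1.87, 1.61, 1.83, with its lowest value at the transition state; C6 (C1-C6 and C6-O5): 1.87, 1.95, 1.87, with less than 0.10 between the three; C9 (C9-O5 and C8-C9): 1.58, 1.51, 1.86, with a value at the transition state that is neither its lowest nor its highest by as much as 0.10.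

Where a labelled atom with two or more changing bonds is more negative at the transition state than at either end of the path, the sum of these bonds' orders is lowest at the transition state, by 0.10 or more against both ends, in 95 of every 100 such atoms in the steps computed for this set as this one was, neither lowest nor highest by that much in 5, and highest in 0; O5 belongs to the 95 with the lowest sum at the transition state.

For the furan and the aldehyde we write under the arrow what the calculation gives, a barrier of 24.1 kcal/mol in electronic energy above the separated molecules at ωB97M-V/def2-TZVP//B3LYP-D3(BJ)/def2-SVP in the gas phase.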